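Reading the drawing: `C([C@H](O)C(C)(O)C)c1cc(c[c:1]c1OC[CH:6]=[CH2:2])C[C@]1(C(=O)OC)OC(=O)C(=C1c1ccc(O)cc1)OC>>C1(c2ccc(O)cc2)[C@](OC(C=1OC)=O)(C(=O)OC)Cc1c[c:1]2c(OC[CH:6][CH2:2]2)c(C[C@H](O)C(C)(C)O)c1`. C1 is the aryl radical carbon, and its ring neighbour carries the ether oxygen of the allyl group. C2 is the terminal methylene of that allyl group. C6 is the inner alkene carbon, joined to the methylene on oxygen. The ring carbon on the far side of the ether carbon bears the diol side chain. The bond to make is C2-C1, and in the same step C2-C6 becomes single. As drawn, the product carries its radical on C6.

The step is a closure of a six-membered ring by an aryl radical at an allyl group.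

The forecaster reasoned that an aryl radical would be very reactive and that the closure would be strongly exothermic. It expected an early transition state with a long forming bond. The terminal methylene should be the open end of the alkene. The forecaster thought the short tether would cost some energy. Restricting the rotations of the allyl chain should add a penalty in free energy.

Now the geometry. The computation yields C2-C1 measuring 2.35 Å at the saddle point and a C2-C1 distance of 1.51 Å in the path's last minimum. The blind guess of 2.33 Å for C2-C1 at the saddle was 0.02 Å too short. The old alkene bond shows a C2-C6 length of 1.32 Å at the reactant end of the path, a C2-C6 distance of 1.34 Å at the saddle and a C2-C6 distance of 1.48 Å at the path's product end.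

How high is the climb? Gas-phase free energy (1 atm, 298 K, Grimme's treatment of low modes) is meant, measured from the minimum at the start of the path. The energies and geometries come from OrbMol v2 (a neural network potential). This step has an 8.3 kcal/mol barrier. The blind guess of 8.0 kcal/mol for the barrier proved 0.3 kcal/mol too low. It comes with a reaction energy that comes to -37.2 kcal/mol between the path's two minima. The path was followed from a single starting conformer. The potential imitates ωB97M-V with def2-TZVPD.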